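Three groups sit at the reacting atoms of `[CH2:2]=[C:9]([CH2:1][S@@:3](C)=[O:5])C(OC)OC`: a dimethoxymethyl group on the alkene carbon C9, a methyl group on the sulfur S3, and an oxygen, O5, doubly bonded to that sulfur. As drawn, the step is `COC(OC)[C:9](=[CH2:2])[CH2:1][S@@:3](C)=[O:5]>>COC(OC)[C:9]([CH2:2][O:5][S:3]C)=[CH2:1]`. The step drawn here, read from left to right, is a [2,3]-sigmatropic rearrangement of an allylic sulfoxide or selenoxide (the Mislow-Evans type). The reactant has one carbon-carbon double bond, between C9 and the terminal methylene carbon C2. C9 also holds the methylene carbon C1, and C1 holds S3, so C1 links the sulfur to the alkene. C9 thus has three carbon neighbours: C2, C1 and the central carbon of the dimethoxymethyl group. That central carbon holds one hydrogen and two methoxy groups, and neither of its oxygens is among the reacting atoms. S3 has three substituents as drawn, namely C1, O5 and the methyl group, and the drawing specifies its configuration. The reacting atoms are C1, C2, C9, S3 and O5, and at the saddle point they form a ring of five atoms. C2-O5 forms, joining the alkene terminus to the oxygen on sulfur. C1-S3 breaks, which parts the sulfur from C1. Three further bonds change their order in the same step: C9-C1 rises to a double bond, C2-C9 drops to a single bond, and S3-O5 drops to a single bond. The product `[CH2:1]=[C:9]([CH2:2][O:5][S:3]C)C(OC)OC` has a new terminal methylene group at C1 and a new chain in which C2 bears O5 and O5 bears S3, with the methyl group still on S3. This sulfur now has two substituents, and the drawing gives it no configuration. The dimethoxymethyl group stands on C9 on both sides of the arrow. In this class one molecule passes through the saddle point; level, geometries and harmonic frequencies: B3LYP-D3(BJ)/def2-SVP, gas phase; both barriers count from the reactant at its lowest located minimum. Zero-point energy is what a molecule's vibrations keep at absolute zero; a barrier takes in its change from starting point to saddle point. This reaction's barrier: 12.7 kcal/mol in electronic energy, 12.2 kcal/mol with zero-point energy; the correction is -0.5 kcal/mol. 114 reactions counted for the class: a median correction of -0.7 kcal/mol, four in five between -1.0 kcal/mol and -0.5 kcal/mol. For a further reaction of the class: its electronic barrier less 0.7 kcal/mol, margin 0.3 kcal/mol: enough in at least four of five counted reactions. Here: 12.7 kcal/mol less 0.7 kcal/mol leaves 12.0 kcal/mol, against 12.2 kcal/mol computed: 0.2 kcal/mol apart, inside the margin. B3LYP-D3(BJ)/def2-SVP puts this step's electronic barrier too low: on the same geometries ωB97M-V/def2-TZVP gives 25.1 kcal/mol.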